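`C[N+:3](=[CH2:4])[N-:9]C(=O)C(F)(F)F.N#CC[C:8]#[CH:7]>>C[N:3]1[CH2:4][CH:7]=[C:8](CC#N)[N:9]1C(=O)C(F)(F)F`

`CCC(=O)[N-:9][N+:3](C)=[CH2:4].N#CC[C:8]#[CH:7]>>CCC(=O)[N:9]1[N:3](C)[CH2:4][CH:7]=[C:8]1CC#N`

As drawn, from left to right, either reaction is a 1,3-dipolar cycloaddition of an azomethine imine to an alkyne.

The trifluoromethyl member and the ethyl member share one alkyne, `[CH:7]#[C:8]CC#N`: its terminal carbon C7 carries a hydrogen, and C8 carries a methylene group that bears the cyano group. They also share the reacting core of the azomethine imine, in which the methylene end C4 is double-bonded to N3. N3 carries a methyl group and a formal positive charge and is bonded to N9, which carries a formal negative charge and an acyl group. In each reaction two bonds form, C4-C7 and N9-C8. No bond breaks in the drawing. C4-N3 drops to a single bond, and C7-C8, a triple bond in the alkyne, becomes a double bond. The one group that is changed stands on the carbonyl carbon of the acyl group: a trifluoromethyl group in the trifluoromethyl member, an ethyl group in the ethyl member. That carbonyl carbon lies between the changed group and N9, an atom that gains a bond, and the changed group is bonded to no reacting atom. The products are `C[N:3]1[CH2:4][CH:7]=[C:8](CC#N)[N:9]1C(=O)C(F)(F)F` from the trifluoromethyl member and `CCC(=O)[N:9]1[C:8](CC#N)=[CH:7][CH2:4][N:3]1C` from the ethyl member, each with a five-membered ring of two adjacent nitrogens and three carbons. The ring runs through N3, C4, C7, C8 and N9, with its double bond between C7 and C8. N3 keeps its methyl group, N9 its acyl group and C8 its methylene group with the cyano group.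

Gaps of 1.0 kcal/mol or less are left uncalled; both levels use one set of geometries, optimised at B3LYP-D3(BJ)/def2-SVP; all barriers here are electronic energies in the gas phase; for either member a barrier is the height above the separated molecules. The trifluoromethyl member's barrier stands at 13.6 kcal/mol and the ethyl member's at 12.1 kcal/mol at M06-2X/def2-TZVP; the gap is 1.5 kcal/mol, and the lower barrier is the ethyl member's. At ωB97M-V/def2-TZVP, the trifluoromethyl member has a barrier of 12.1 kcal/mol and the ethyl member one of 10.9 kcal/mol; the gap is 1.2 kcal/mol, and the lower barrier is the ethyl member's. Between M06-2X/def2-TZVP and ωB97M-V/def2-TZVP the two barriers move by -1.5 kcal/mol (the trifluoromethyl member) and -1.2 kcal/mol (the ethyl member); the ethyl member's barrier less the trifluoromethyl member's makes a gap of -1.5 kcal/mol before the change and of -1.2 kcal/mol after, a move of 0.3 kcal/mol. Among 79 counted pairs that 92 reactions of the class form, the sizes of the moves have these medians: 0.9 kcal/mol for a barrier, 0.2 kcal/mol for a gap; for eight of ten gaps the move is 0.3 kcal/mol or less; of the 59 pairs whose gap is called at M06-2X/def2-TZVP, the order at ωB97M-V/def2-TZVP is the same in 59, the reverse in none and too close to call in none; the count takes in this pair too. As for a further pair of this class, carry the gap over from M06-2X/def2-TZVP to ωB97M-V/def2-TZVP unchanged and allow 0.3 kcal/mol, which covers eight cases of ten; against a gap's 0.2 kcal/mol, a barrier's own median move is 0.9 kcal/mol: twice as much or more; these numbers leave aside how near either level comes to the truth. This pair's own move of the gap, 0.3 kcal/mol, lies within the 0.3 kcal/mol that covers eight cases of ten; the order of the two holds, with the ethyl member the lower at M06-2X/def2-TZVP as at ωB97M-V/def2-TZVP.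

How often such an estimate holds was counted on some computed cases of the class; for further cases it may hold less often.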